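The question is how high the barrier of `Cl[C:2]1=[CH:8]C[CH:4]=[CH:7]1.FC[CH:6]=[O:5]>>FC[C@H:6]1[C@H:8]2C[C@H:4]([CH:7]=[C:2]2Cl)[O:5]1` stands, and in what terms that height is counted.

In `Cl[C:2]1=[CH:8]C[CH:4]=[CH:7]1` a chlorine sits on C2, which is double-bonded to C8, and a methylene bridge links C8 to C4. In `[O:5]=[CH:6]CF` a fluoromethyl group sits on the carbonyl carbon C6, which is double-bonded to O5. C8-C6 forms and C4-O5 forms. C2-C7 rises to a double bond. C8-C2 drops to a single bond, C7-C4 drops to a single bond, and C6-O5 drops to a single bond. As drawn, from left to right, this step is a hetero-Diels-Alder reaction of a diene with a heterodienophile. The reacting atoms form a ring of six atoms at the exo transition state.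

The forecaster reasoned that the strong and polarized carbon-oxygen pi bond would make the aldehyde a poor partner. It reasoned that the fluoromethyl group would help somewhat by lowering the acceptor orbital. The forecaster judged the chlorine a mild perturbation. It reasoned that the locked reactive shape of the diene would keep the barrier from being extreme. For the reaction energy, the forecaster reasoned that trading two pi bonds for two sigma bonds would release energy. It expected the bicyclic framework and the lost conjugation of the diene to eat into that gain.

Unless the sentence names something else, read every energy as electronic energy at ωB97M-V/def2-TZVP on geometries from B3LYP-D3(BJ)/def2-SVP in the gas phase and every barrier as measured from the separated molecules. The calculation finds a 17.0 kcal/mol barrier at ωB97M-V/def2-TZVP//B3LYP-D3(BJ)/def2-SVP in the gas phase, in electronic energy, above the separated molecules. The blind forecast of 24.0 kcal/mol for the barrier in electronic energy above the separated molecules at ωB97M-V/def2-TZVP//B3LYP-D3(BJ)/def2-SVP in the gas phase turned out 7.0 kcal/mol too high.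

Next comes the kind of energy. Zero-point energy is the vibrational energy that a molecule keeps even at absolute zero. Including it, the step faces a 19.7 kcal/mol barrier at ωB97M-V/def2-TZVP//B3LYP-D3(BJ)/def2-SVP in the gas phase, in electronic energy with zero-point energy, above the separated molecules. Enthalpy brings an 18.7 kcal/mol barrier at ωB97M-V/def2-TZVP//B3LYP-D3(BJ)/def2-SVP in the gas phase, in enthalpy, above the separated molecules. Free energy then brings a 33.1 kcal/mol barrier at ωB97M-V/def2-TZVP//B3LYP-D3(BJ)/def2-SVP in the gas phase, in free energy (harmonic, 1 atm), above the separated molecules. The treatment of low modes yields a 33.3 kcal/mol barrier at ωB97M-V/def2-TZVP//B3LYP-D3(BJ)/def2-SVP in the gas phase, in free energy (low modes after Grimme, 1 atm), above the separated molecules. A change of standard state yields a 31.2 kcal/mol barrier at ωB97M-V/def2-TZVP//B3LYP-D3(BJ)/def2-SVP in the gas phase, in free energy (harmonic, 1 M), above the separated molecules. Both treatments at once yield a 31.4 kcal/mol barrier at ωB97M-V/def2-TZVP//B3LYP-D3(BJ)/def2-SVP in the gas phase, in free energy (low modes after Grimme, 1 M), above the separated molecules.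

Up to here every barrier started from the separated molecules. The two partners also form a complex, and this minimum at the reactant end of the path is a second zero. From that complex the step faces a 21.3 kcal/mol barrier at ωB97M-V/def2-TZVP//B3LYP-D3(BJ)/def2-SVP in the gas phase, in electronic energy, above the complex of the two partners. Free energy from the same complex brings a 25.7 kcal/mol barrier at ωB97M-V/def2-TZVP//B3LYP-D3(BJ)/def2-SVP in the gas phase, in free energy (harmonic, 1 atm), above the complex of the two partners.

How far apart do the two zeros lie? Counted from the complex of the two partners the barrier in electronic energy at B3LYP-D3(BJ)/def2-SVP in the gas phase is 7.0 kcal/mol higher than counted from the separated molecules. Keep basis-set superposition in mind: with a double-zeta basis, partners that sit close use each other's basis functions, so the complex and the saddle point both come out a few kcal/mol too low relative to the separated molecules.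

Now the end of the path. The geometry method reports a reaction energy of -6.6 kcal/mol at B3LYP-D3(BJ)/def2-SVP in the gas phase, in electronic energy, between the minima at the two ends of the path. The step ends with a reaction energy of -10.5 kcal/mol at ωB97M-V/def2-TZVP//B3LYP-D3(BJ)/def2-SVP in the gas phase, in electronic energy, between the minima at the two ends of the path. The full reaction comes to a reaction energy of -14.9 kcal/mol at ωB97M-V/def2-TZVP//B3LYP-D3(BJ)/def2-SVP in the gas phase, in electronic energy, between the separate, relaxed molecules of the two sides. The blind forecast of -12.0 kcal/mol for the reaction energy in electronic energy between the separate, relaxed molecules of the two sides at ωB97M-V/def2-TZVP//B3LYP-D3(BJ)/def2-SVP in the gas phase turned out 2.9 kcal/mol too high.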